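Notes to self on one step, reading the drawing slowly: `c1c(cccc1)O[C@@:11]([NH2+:7][C@H]1C=C(CC1=C(F)F)C(=O)O)([O-:9])OC(C)(C)C.c1c[c:2]([nH:8]cc1)=[O:3]>>O([C@@:11]([NH:7][C@H]1C=C(CC1=C(F)F)C(=O)O)([OH:9])OC(C)(C)C)c1ccccc1.[c:2]1(cccc[n:8]1)[OH:3]`.

C11 carries four groups: a tert-butoxy oxygen, a phenoxy oxygen, O9 with a formal negative charge, and N7 with a formal positive charge. N7 bears H7 and a carbon ring, and that ring has a carboxylic acid on one alkene carbon and an exocyclic difluoromethylene group. In the pyridone, N8 bears H8 and sits next to C2, and C2 holds O3 as a carbonyl oxygen. On the product side O9 carries the former H8, O3 carries the former H7, and neither formal charge remains. Two bonds form, O9-H8 and H7-O3, and two break, N7-H7 and N8-H8. C11 keeps all four neighbours as drawn.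

In kind, the step is a proton relay through 2-pyridone that turns a zwitterionic tetrahedral adduct into the neutral one.

The forecaster reasoned that O9 was by far the strongest base present. It expected H8 to move first, in a concerted but asynchronous motion on a very flat surface. It thought the barrier should arise mainly from the need to reorganise the pyridone. The forecaster expected a transition state early with respect to H7 because it judged the step very exothermic. It reasoned that N7-H7 should be only slightly stretched. It expected N8-H8 to be stretched more, under the strong pull of O9.

Now the geometry. The optimised reactant has N7-H7 measuring 1.05 Å in the path's first minimum and N8-H8 measuring 1.04 Å at the reactant end. The saddle point shows O9-H8 at 1.38 Å and H7-O3 at 1.17 Å and N7-H7 at 1.34 Å and N8-H8 at 1.14 Å at the saddle point. At N7, the guess of 1.10 Å for N7-H7 came out 0.24 Å too short. The guess of 1.25 Å for N8-H8 proved 0.11 Å too long. The optimised product has an O9-H8 distance of 1.00 Å in the path's last minimum and H7-O3 measuring 0.99 Å at the path's product end.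

Next, the electronic picture of the saddle point. GFN2-xTB gave the Wiberg bond orders. Around H8 the calculation finds O9-H8 with a bond order of 0.26 in the transition state and N8-H8 with a bond order of 0.62. H7 carries N7-H7 with a bond order of 0.38 and H7-O3 with a bond order of 0.49. Both the lengths and the bond orders put H7 ahead of H8, so the guess that H8 would move first did not hold. At C11 the optimised structure has C11-O9 with a bond order of 1.19 and N7-C11 with a bond order of 0.83. On the pyridone side there is O3-C2 with a bond order of 1.31.

Now the height of the climb.

Gas-phase electronic energy is meant, measured from the path's first minimum, unless noted; at the start of the path the molecules lie together as one complex.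

The structures and energies were computed with OrbMol v2, a neural network potential.

This step comes out with a barrier of 6.1 kcal/mol. The blind guess of 2.5 kcal/mol for the barrier lay 3.6 kcal/mol too low. For the balance of the step, the calculation yields a reaction energy of -2.3 kcal/mol from one end of the path to the other, with the products still together as one complex. The path was followed from a single starting conformer. The potential approximates ωB97M-V/def2-TZVPD. The energy of the saddle point was lowered by three tenths of a kcal/mol, to match DFT on related steps.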